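The first thought on seeing the two structures would be about what has to break. The step as drawn is `c1ccc([N+:7](=[CH2:1])[O-:8])cc1.[CH:9]#[CH:3]>>c1ccc([N:7]2[CH2:1][CH:9]=[CH:3][O:8]2)cc1`. The step drawn here, read from left to right, is a 1,3-dipolar cycloaddition of a nitrone to an alkyne. Partner A is `[CH2:1]=[N+:7]([O-:8])c1ccccc1`, which bears C1, N7 and O8, and partner B is `[CH:9]#[CH:3]`, which bears C3 and C9. N7 carries the phenyl ring and a formal positive charge, O8 carries a formal negative charge, and C1 is a methylene carbon joined to N7 by a double bond. Two bonds form, C1-C9 and O8-C3, and C1-N7 drops to a single bond. The product ring holds five atoms, N7, C1, C9, C3 and O8, and C9 and C3 are joined in it by a double bond.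

The forecaster reasoned that only pi bonds would give way. It concluded that the step should be strongly downhill and that the transition state should lie before the midpoint of the path. The height of the barrier was thought to depend on both partners. The forecaster mistakenly thought the phenyl group on N7 would spread the positive charge, though resonance cannot move that charge into the ring, and so expected the group to stabilize partner A somewhat, which would raise the barrier a little. The forecaster judged partner B a poor reaction partner because it carried no electron-withdrawing group. It expected a modest orbital match and a barrier somewhat above that of an activated alkene. For the geometry, the forecaster assumed that both new bonds would still be long at the saddle point because so exothermic a step should keep them long. It reasoned that C1 should be the softest end of the dipole because it was unsubstituted. The forecaster expected the carbon-carbon contact to be slightly shorter than the carbon-oxygen contact for that reason. The forecaster concluded that the transition state would be early because both new bonds would stay long and the triple bond would stretch only slightly.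

What does the path look like in the calculation? The path has a single stage, and the saddle point on it has a single imaginary frequency of 416i cm-1. The setting, unless another is named: electronic energy, B3LYP-D3(BJ)/def2-TZVP//B3LYP-D3(BJ)/def2-SVP, the gas phase, with a barrier measured from the complex of the two partners. How high is the climb? A first figure for it is a 5.2 kcal/mol barrier above the separated molecules, in electronic energy at B3LYP-D3(BJ)/def2-SVP in the gas phase. The second figure is a 14.3 kcal/mol barrier above the complex of the two partners, in electronic energy at B3LYP-D3(BJ)/def2-TZVP//B3LYP-D3(BJ)/def2-SVP in the gas phase. The blind forecast of 17.0 kcal/mol for the barrier in electronic energy above the complex of the two partners at B3LYP-D3(BJ)/def2-TZVP//B3LYP-D3(BJ)/def2-SVP in the gas phase lies 2.7 kcal/mol over the calculated value. The step as a whole comes to a -42.6 kcal/mol reaction energy between the minima at the two ends of the path, in electronic energy at B3LYP-D3(BJ)/def2-TZVP//B3LYP-D3(BJ)/def2-SVP in the gas phase.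

What does reaching the saddle point cost each partner? On distortion, the electronic distortion energy of partner B at B3LYP-D3(BJ)/def2-SVP in the gas phase, 7.3 kcal/mol, is smaller than that of partner A, 8.7 kcal/mol. Against this stands an electronic interaction energy of -10.7 kcal/mol between the two distorted partners at the transition state at B3LYP-D3(BJ)/def2-SVP in the gas phase. The frontier orbitals come next. Partner A has the HOMO of partner A at -6.2 eV at B3LYP-D3(BJ)/def2-SVP and the LUMO of partner A at -1.6 eV at B3LYP-D3(BJ)/def2-SVP. Partner B has the HOMO of partner B at -8.0 eV at B3LYP-D3(BJ)/def2-SVP and the LUMO of partner B at 1.0 eV at B3LYP-D3(BJ)/def2-SVP. Between the two partners, the gap from the HOMO of partner A to the LUMO of partner B at B3LYP-D3(BJ)/def2-SVP, 7.1 eV, is larger than the gap from the HOMO of partner B to the LUMO of partner A at B3LYP-D3(BJ)/def2-SVP, 6.4 eV.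

How long are the new bonds at the saddle point? The bond joining the two carbons shows a C1-C9 distance of 2.21 Å at the transition state. The forecast of 2.20 Å for C1-C9 is 0.01 Å shorter than the calculated value and counts as a hit. On the oxygen side, the optimised structure has an O8-C3 distance of 2.18 Å. The forecast of 2.27 Å for O8-C3 is 0.09 Å longer than the calculated value and counts as a hit. In the finished ring the same two bonds stand at a C1-C9 distance of 1.51 Å at the product end of the path and an O8-C3 distance of 1.36 Å. The imaginary mode involves both of them: of the stretching of the two forming bonds in the imaginary mode, C1-C9 makes up 66%, and of the stretching of the two forming bonds in the imaginary mode, O8-C3 makes up 34%.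

The electronic picture needs one convention: bond orders are Wiberg bond orders in the IAO basis and charges are IAO charges, at B3LYP-D3(BJ)/def2-SVP. Each partner at the saddle point carries little of the other's charge in the sense of these values, with a net charge of 0.02 e on partner A at the transition state and a net charge of -0.02 e on partner B at the transition state. Atom by atom, C1 carries -0.24 e on C1 at the reactant end of the path, then -0.19 e on C1 at the transition state. O8 carries -0.50 e on O8 at the reactant end of the path, then -0.44 e on O8 at the transition state.

How far have the bonds come? The saddle point has a bond order of 0.33 for C1-C9 and a bond order of 0.28 for O8-C3. The bonds that the partners bring in stand at a bond order of 1.38 for C1-N7, a bond order of 2.60 for C9-C3 and a bond order of 1.23 for N7-O8. C1-C9 has covered 32% of the way to its product bond order, and O8-C3 has covered 24% of the way to its product bond order. On average the two forming bonds stand at 28% of their change in bond order, with a synchronicity of 0.86 at the transition state. The blind forecast that the transition state would be early holds: the transition state is early.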